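Good morning, everyone. Begin with me at the reactant end of the path, before any bond has started to change, and read the reaction as drawn: `[CH:3]#[N+:9][NH-:4].c1ccc(CC[C:7]#[CH:6])cc1>>c1ccc(CC[c:7]2[nH:4][n:9][cH:3][cH:6]2)cc1`. As drawn, from left to right, this step is a 1,3-dipolar cycloaddition of a nitrile imine to an alkyne.

Take the first molecule, `[CH:3]#[N+:9][NH-:4]`, and read it from left to right. C3 carries one hydrogen and is triply bonded to N9. N9 bears the positive charge and is joined to N4. N4 carries one hydrogen and the negative charge. You have three heavy atoms in a row, then. Now the second molecule, `c1ccc(CC[C:7]#[CH:6])cc1`. C6 is the end of the alkyne and carries one hydrogen. C7 is its neighbour across the triple bond, and C7 carries a two-carbon chain that ends in a benzene ring.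

Compare these two with the product, `c1ccc(CC[c:7]2[nH:4][n:9][cH:3][cH:6]2)cc1`. Two bonds form: C3-C6 and N4-C7. The product holds a ring of five atoms. Walk round it and you meet C7, N4, N9, C3 and C6. N9 sits between N4 and C3 in both drawings. Keep C6-C7 and C3-N9 in view as well: each is a triple bond as drawn, and in the product each is an aromatic ring bond. N4, C3 and C6 each keep their hydrogen, and the drawn product carries no formal charge on N9 or N4.

Two conventions before we set off. The setting, unless another is named: electronic energy, B3LYP-D3(BJ)/def2-SVP, the gas phase, with a barrier measured from the complex of the two partners. By bond order is meant the Wiberg bond order in the IAO basis, by charge the IAO charge.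

Where does the transition state lie? 20% of the stretch of the path in which the bonds change lies before the transition state. What do C3-C6 and N4-C7 look like there? 20% into the stretch of the path in which the bonds change, the electronic energy at B3LYP-D3(BJ)/def2-SVP in the gas phase stands at 11.3 kcal/mol above the complex of the two partners; C3-C6 is 2.28 Å long (bond order 0.25), N4-C7 is 2.47 Å long (0.19). Early or late, judged by the forming bonds? Early or late is judged here by the bond orders: on average the two forming bonds have come 17% of their way at the transition state (early under 40%, late over 60%), which makes it early; the place on the way, in per cent of the stretch, is a second measure.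

How high is the barrier you have to climb? For the climb, the calculation finds an 11.3 kcal/mol barrier above the complex of the two partners, in electronic energy at B3LYP-D3(BJ)/def2-SVP in the gas phase. Beside that figure stands a 13.4 kcal/mol barrier above the complex of the two partners, in electronic energy at ωB97M-V/def2-TZVP//B3LYP-D3(BJ)/def2-SVP in the gas phase. Along the path the bonds change in one stage.

What do C3-C6 and N4-C7 look like near the close of the stretch? 99% into the stretch of the path in which the bonds change, the electronic energy at B3LYP-D3(BJ)/def2-SVP in the gas phase stands at 94.8 kcal/mol below the complex of the two partners; C3-C6 is 1.44 Å long (bond order 1.28), N4-C7 is 1.47 Å long (1.17). At 99% of that stretch the path is not yet at its end: the energy there lies 9.0 kcal/mol above the minimum at the product end of the path. The calculation gives a -103.8 kcal/mol reaction energy between the minima at the two ends of the path, in electronic energy at B3LYP-D3(BJ)/def2-SVP in the gas phase.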